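`C[C:1](C)=[O+:8][O-:4].Fc1cc(F)cc(C[NH2:3])c1`

Which bonds change between the two sides of this step, and at which atoms?

Two methyl groups sit on C1 of `C[C:1](C)=[O+:8][O-:4]`, where a double bond joins C1 to O8; O8 has a formal positive charge, and O4, the terminal oxygen bound to O8, has a formal negative charge. A methylene group sits next to N3 of `Fc1cc(F)cc(C[NH2:3])c1` and links N3 to a phenyl ring with two fluorine atoms, each meta to that methylene group; N3 carries two hydrogen atoms, and one of them is H3. The product side holds one molecule, `C[C:1](C)([O:8][OH:4])[NH:3]Cc1cc(F)cc(F)c1`, a hydroperoxide in which C1 is bound to both N3 and O8.

The step drawn here, read from left to right, is an addition of an N-H bond across a carbonyl oxide.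

C1 and O4 are the two ends of the chain of atoms C1, O8, O4 in the carbonyl oxide. Each end has a new bond on the product side, and both new partners come from the amine. C1-N3 forms, and it joins the two molecules into one. O4-H3 forms at the other end of the chain and gives the hydroperoxide group. N3-H3 breaks, which leaves N3 with one hydrogen atom. C1-O8 drops to a single bond. The product as drawn carries no formal charge on O8 or O4.

For both reaction energies the reactant side's energy is taken off the product side's: a difference between the separate, relaxed molecules of the two sides; in this class two molecules become one; the geometries, the harmonic frequencies and the energies all come from one level, B3LYP-D3(BJ)/def2-SVP in the gas phase; free energies are for ideal gases at 298.15 K, each species at 1 atm; the entropy term of a correction is minus that temperature times the change of entropy, so a loss of entropy gives it a plus sign. The correction of this step is +15.7 kcal/mol: its reaction energy is -41.6 kcal/mol in electronic energy and -25.9 kcal/mol in free energy. By itself the entropy term is +13.1 kcal/mol: of two molecules' translation and rotation only one molecule's is left in the product; the remaining +2.6 kcal/mol of the correction comes from zero-point energy and thermal enthalpy. Over all 30,148 computed steps in which two molecules become one, whatever their class, none larger than 28 non-hydrogen atoms, the corrections centre on a median of +18.1 kcal/mol, with four in five between +16.0 kcal/mol and +19.8 kcal/mol; for a step whose class is not counted, that gives the rule by the count of molecules: electronic reaction energy plus 18.1 kcal/mol, margin 2.1 kcal/mol. That margin comes from the classes counted, most of them cycloadditions, and does not hold for every class: many steps that join two molecules add only about 15 kcal/mol. Taken by itself, this class has 41 counted steps with a median correction of +15.8 kcal/mol, and +13.9 kcal/mol to +17.2 kcal/mol holds four in five; the step told here stands inside that range. With the class known, add 15.8 kcal/mol to a further step's electronic reaction energy to get the one in free energy, with a margin of 1.9 kcal/mol, and at least four in five of the counted corrections lie that near the median; such a margin covers the correction alone and says nothing of how accurate either reaction energy is. Here the rule by the count of molecules yields -23.5 kcal/mol and the calculation -25.9 kcal/mol: a gap of 2.4 kcal/mol, outside that rule's margin of 2.1 kcal/mol. With the class known, -41.6 kcal/mol plus 15.8 kcal/mol comes to -25.8 kcal/mol, which leaves 0.1 kcal/mol to the computed -25.9 kcal/mol, inside the class's margin of 1.9 kcal/mol; on this step the class's rule is the closer of the two.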